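Student: What happens along the path of this reaction, `[CH2:6]=[NH+:8][CH2-:2].COC(=O)OC[C:1]#[CH:4]>>COC(=O)OC[C:1]1=[CH:4][CH2:6][NH:8][CH2:2]1`?

Tutor: Two bonds have to be made, C6-C4 and C2-C1, and no bond has to be broken outright. Start with the left-hand partner, `[CH2:6]=[NH+:8][CH2-:2]`. It is a chain of three heavy atoms, C6, N8 and C2. C6 is joined to N8 by a double bond, N8 is joined to C2 by a single bond, N8 carries the formal plus charge and C2 the formal minus charge. The other partner is `COC(=O)OC[C:1]#[CH:4]`. Its reacting atoms are C1 and C4, joined by a triple bond. C4 is the terminal carbon and bears a hydrogen, while C1 bears the methylene group that leads through oxygen to the methyl carbonate.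

On the right stands `COC(=O)OC[C:1]1=[CH:4][CH2:6][NH:8][CH2:2]1`. Count round it: C1, C4, C6, N8, C2 and back to C1, a ring of five atoms, with the two formal charges gone. Note which end goes where: C6 joins the terminal carbon C4, and C2 joins C1, the carbon with the side chain. In that ring C6-N8 drops to a single bond, and C4-C1 is drawn as a double bond where the left side has a triple bond. N8-C2 is drawn single on both sides.

The step drawn here, read from left to right, is a 1,3-dipolar cycloaddition of an azomethine ylide to an alkyne.

Now to the calculation, and to the ground rules for its numbers. The level is B3LYP-D3(BJ)/def2-SVP in the gas phase, the energies are given in electronic energy and a barrier is counted from the complex of the two partners, unless something else is named. Bond orders are Wiberg bond orders in the IAO basis.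

Walk along the path from the reactant end, and keep your eye on C6 and C4 and on C2 and C1, the atoms of the two new bonds. How far apart do they stand at the opening of the stretch in which the bonds change? The point at 1% of the stretch of the path in which the bonds change has an electronic energy at B3LYP-D3(BJ)/def2-SVP in the gas phase of 0.8 kcal/mol above the complex of the two partners, with 2.75 Å for C6-C4 (bond order 0.09), 2.78 Å for C2-C1 (0.08).

At the transition state, the reacting atoms form a ring of five atoms. Where does the transition state lie? At the transition state the two forming bonds stand, on average, at 15% of their change in bond order; under 40% counts as early and over 60% as late, so it is early; the per cent of the stretch measures something else, the place on the way. The path runs in one stage.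

How high does that transition state stand? The calculation gives a barrier of 1.5 kcal/mol at B3LYP-D3(BJ)/def2-SVP in the gas phase, in electronic energy, above the complex of the two partners, and beside it a barrier of 2.2 kcal/mol at ωB97M-V/def2-TZVP//B3LYP-D3(BJ)/def2-SVP in the gas phase, in electronic energy, above the complex of the two partners.

And where do C6-C4 and C2-C1 stand further along the path? The point at 25% of the stretch of the path in which the bonds change has an electronic energy at B3LYP-D3(BJ)/def2-SVP in the gas phase of 1.4 kcal/mol above the complex of the two partners, with 2.46 Å for C6-C4 (bond order 0.24), 2.52 Å for C2-C1 (0.20). The path goes on beyond the point at 25% of that stretch: the energy there is still 81.8 kcal/mol above the minimum at the product end of the path. The calculation gives a reaction energy of -80.4 kcal/mol at B3LYP-D3(BJ)/def2-SVP in the gas phase, in electronic energy, between the minima at the two ends of the path.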